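`O=c1o[c:4](-c2ccccc2)[cH:2][cH:8][cH:7]1.[CH:9]#[CH:1]`

Note to self: start with what sits where. C4 carries the phenyl group and is bonded to the ring oxygen. C7 lies at the other end of the chain through C2 and C8, and it is bonded to the ring carbonyl carbon. C2 and C8 carry only hydrogen, and so do C9 and C1 on the other partner.

The reaction as drawn: `O=c1o[c:4](-c2ccccc2)[cH:2][cH:8][cH:7]1.[CH:9]#[CH:1]>>O=C1O[C@@:4]2(c3ccccc3)[CH:2]=[CH:8][C@@H:7]1[CH:9]=[CH:1]2`.

The step drawn here, read from left to right, is a Diels-Alder reaction of a 2-pyrone with an alkyne.

C7-C9 and C4-C1 are the two new bonds, and C8-C2 rises to a double bond, while C9-C1 drops from a triple to a double bond and C4-C2 and C7-C8 become single bonds.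

How high should the climb be? The forecaster reasoned that acetylene brings no activating substituent and that a triple bond is a reluctant partner. Giving up the delocalization across the ring should push the barrier up. The phenyl group on C4 would also lose its conjugation, at a small extra cost. The ester group at C7 might help a little, but the forecaster judged that benefit to be limited. For the overall energy, the forecaster reasoned that two new carbon-carbon bonds normally pay well. It thought the lost ring delocalization would erode that gain. The step was expected to be clearly downhill, though not strongly so.

What follows is electronic energy at ωB97M-V/def2-TZVP on geometries from B3LYP-D3(BJ)/def2-SVP in the gas phase wherever nothing else is named, with each barrier counted from the separated molecules.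

The calculation gives a 22.8 kcal/mol barrier in electronic energy above the separated molecules at ωB97M-V/def2-TZVP//B3LYP-D3(BJ)/def2-SVP in the gas phase.

The blind forecast of 29.0 kcal/mol for the barrier in electronic energy above the separated molecules at ωB97M-V/def2-TZVP//B3LYP-D3(BJ)/def2-SVP in the gas phase lies 6.2 kcal/mol over the calculated value.

Now I walk through the kinds of energy for this same saddle point. Next comes a 23.8 kcal/mol barrier in electronic energy with zero-point energy above the separated molecules at ωB97M-V/def2-TZVP//B3LYP-D3(BJ)/def2-SVP in the gas phase. The enthalpy entry is a 22.7 kcal/mol barrier in enthalpy above the separated molecules at ωB97M-V/def2-TZVP//B3LYP-D3(BJ)/def2-SVP in the gas phase.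

The free energy of activation is the free-energy difference between the saddle point and the starting state, the quantity that enters the rate constant in transition-state theory.

The plain treatment gives a 35.0 kcal/mol barrier in free energy (harmonic, 1 atm) above the separated molecules at ωB97M-V/def2-TZVP//B3LYP-D3(BJ)/def2-SVP in the gas phase. Going from electronic energy to free energy (harmonic, 1 atm) at B3LYP-D3(BJ)/def2-SVP in the gas phase raises the barrier, counted from the separated molecules, by 12.2 kcal/mol. The low modes are the next refinement, with a 34.8 kcal/mol barrier in free energy (low modes after Grimme, 1 atm) above the separated molecules at ωB97M-V/def2-TZVP//B3LYP-D3(BJ)/def2-SVP in the gas phase. For the standard state, the saddle point shows a 33.1 kcal/mol barrier in free energy (harmonic, 1 M) above the separated molecules at ωB97M-V/def2-TZVP//B3LYP-D3(BJ)/def2-SVP in the gas phase and a 32.9 kcal/mol barrier in free energy (low modes after Grimme, 1 M) above the separated molecules at ωB97M-V/def2-TZVP//B3LYP-D3(BJ)/def2-SVP in the gas phase.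

All of that counts from the separated molecules, so next I need the other zero. From the complex, the calculation has a 27.9 kcal/mol barrier in electronic energy above the complex of the two partners at ωB97M-V/def2-TZVP//B3LYP-D3(BJ)/def2-SVP in the gas phase. The free-energy entry from that zero is a 29.8 kcal/mol barrier in free energy (low modes after Grimme, 1 atm) above the complex of the two partners at ωB97M-V/def2-TZVP//B3LYP-D3(BJ)/def2-SVP in the gas phase.

Counted from the complex of the two partners the barrier in electronic energy at B3LYP-D3(BJ)/def2-SVP in the gas phase is 7.5 kcal/mol higher than counted from the separated molecules. Keep basis-set superposition in mind: with a double-zeta basis, partners that sit close use each other's basis functions, so the complex and the saddle point both come out a few kcal/mol too low relative to the separated molecules.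

Last, where the step leads. The two sides differ by a reaction energy of -36.6 kcal/mol in electronic energy between the separate, relaxed molecules of the two sides at ωB97M-V/def2-TZVP//B3LYP-D3(BJ)/def2-SVP in the gas phase.

The blind forecast of -20.0 kcal/mol for the reaction energy in electronic energy between the separate, relaxed molecules of the two sides at ωB97M-V/def2-TZVP//B3LYP-D3(BJ)/def2-SVP in the gas phase lies 16.6 kcal/mol over the calculated value.

The path itself has a reaction energy of -31.5 kcal/mol in electronic energy between the minima at the two ends of the path at ωB97M-V/def2-TZVP//B3LYP-D3(BJ)/def2-SVP in the gas phase.

The geometry level has a reaction energy of -25.0 kcal/mol in electronic energy between the minima at the two ends of the path at B3LYP-D3(BJ)/def2-SVP in the gas phase.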